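Question: in `N#C[C:9]([CH:5]=[CH2:8])=[CH2:7].c1csc([CH:6]=[O:1])c1>>N#C[C:9]1=[CH:5][CH2:8][C@H:6](c2cccs2)[O:1][CH2:7]1`, of the two new bonds, the one from the aldehyde carbon to the vinyl methylene end of the diene and the one from the aldehyde oxygen to the methylene end beside the cyano-bearing carbon, which has come furthest at the transition state?

Answer. The diene `N#C[C:9]([CH:5]=[CH2:8])=[CH2:7]` bears a cyano group on an inner carbon. The aldehyde `c1csc([CH:6]=[O:1])c1` hangs its formyl group on a thiophene ring. The product `N#C[C:9]1=[CH:5][CH2:8][C@H:6](c2cccs2)[O:1][CH2:7]1` is a six-membered ring holding one oxygen. C8-C6 forms and C7-O1 forms; as drawn, no bond breaks. In the calculation the reactant end of the path is one complex in which the two partners lie side by side.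

Bond by bond, the Wiberg order (IAO basis, at B3LYP-D3(BJ)/def2-SVP) at the reactant end of the path, then at the transition state, then at the product end: C8-C6 0.00, 0.30, 0.97; C7-O1 0.00, 0.54, 0.97; C5-C9 1.06, 1.32, 1.78; C8-C5 1.90, 1.55, 1.04; C9-C7 1.79, 1.28, 0.98; C6-O1 1.83, 1.39, 0.96.

C7-O1 joins the carbonyl oxygen to the methylene carbon next to the cyano-bearing carbon, and C8-C6 joins the formyl carbon to the vinyl terminus; among the bonds that form or break the one furthest along at the transition state is C7-O1, which forms, at 55% of its change in bond order; the one least far along is C8-C6, which forms, at 30%.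

The IAO charges on the labelled atoms, at B3LYP-D3(BJ)/def2-SVP, in e, again at the reactant end of the path, the transition state and the product end: C8 -0.27, -0.31, -0.27; C5 -0.12, -0.09, -0.09; C9 -0.02, -0.09, -0.06; C7 -0.24, -0.08, -0.04; C6 0.24, 0.14, 0.10; O1 -0.39, -0.36, -0.39.

C6 is the formyl carbon, bonded to the thiophene ring and to the oxygen O1; on the way to the transition state C6 has become more negative by 0.10 e: the largest such shift among the labelled atoms. C7 is the methylene carbon attached to C9, the carbon with the cyano group; on the way to the transition state C7 has become more positive by 0.16 e: the largest such shift among the labelled atoms. By the transition state the larger part of the shift in charge on the labelled atoms has taken place. Added up over the changing bonds that end at one atom, the Wiberg orders at the reactant end of the path, at the transition state and at the product end come to: C6 (C8-C6 and C6-O1): 1.83, 1.69, 1.93, lowest at the transition state; C7 (C7-O1 and C9-C7): 1.79, 1.82, 1.95, at the transition state neither lowest nor highest by as much as 0.10.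

With the reacting atoms in a ring of six atoms, exo, the calculation gives a 27.6 kcal/mol barrier in electronic energy above the separated molecules at ωB97M-V/def2-TZVP//B3LYP-D3(BJ)/def2-SVP in the gas phase.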